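In `C[CH:2]=[N+:4]=[N-:9].CC1(C)CC(C)(C)[C:5]1=[S:1]>>CC1(C)CC(C)(C)[C:5]12[N:9]=[N:4][C@@H:2](C)[S:1]2`, two bonds have to be made, C2-S1 and N9-C5, while C2-N4 and S1-C5 each drop to a single bond. As drawn, from left to right, this step is a 1,3-dipolar cycloaddition of a diazo compound to a thiocarbonyl group. Diazoethane, `C[CH:2]=[N+:4]=[N-:9]`, brings in the reacting carbon C2, which bears one methyl group and one hydrogen and is double-bonded to N4; N4 carries a formal positive charge and the terminal N9 a formal negative charge. The thione `CC1(C)CC(C)(C)[C:5]1=[S:1]` is a four-membered carbocycle: C5 bears the double-bonded S1, each of its two ring neighbours bears two methyl groups, and a methylene carbon links those two neighbours. The product `C[C@@H:2]1[N:4]=[N:9][C:5]2([S:1]1)C(C)(C)CC2(C)C` has a new ring of C2, S1, C5, N9 and N4 and carries no formal charges. C5 is now a spiro atom shared with the four-membered ring and bears S1 and N9, and C2 is a stereocentre bearing a methyl group, a hydrogen, S1 and N4. Both barriers are electronic energies in the gas phase, counted from the separated molecules, on geometries from B3LYP-D3(BJ)/def2-SVP. Between B3LYP-D3(BJ)/def2-SVP and ωB97M-V/def2-TZVP this step's barrier moves by +3.1 kcal/mol: from 2.1 kcal/mol to 5.2 kcal/mol. Over 41 steps of the class, computed alike, that change has a median of +4.2 kcal/mol; its middle eight tenths run from +3.2 kcal/mol to +5.0 kcal/mol: this step lies under the lower end of that span. What carries over to a next step computed alike is the barrier at B3LYP-D3(BJ)/def2-SVP plus the class's median, with an allowance of 1.0 kcal/mol, as an estimate of the barrier at ωB97M-V/def2-TZVP: eight of ten or more of the counted steps lay inside. If nothing is added, this step's barrier at B3LYP-D3(BJ)/def2-SVP is 3.1 kcal/mol off the one at ωB97M-V/def2-TZVP; adding the median gives 6.3 kcal/mol and leaves 1.1 kcal/mol: outside the allowance. The 41 steps counted include this step.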